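A: Six atoms make up the ring of the reacting atoms at the saddle point of `CO[C:5](=[CH2:9])[O:3][CH2:1][C:6]#[C:7]C(C)C>>CO[C:5]([CH2:9][C:7](C(C)C)=[C:6]=[CH2:1])=[O:3]`: C9, C5, O3, C1, C6 and C7. The step drawn here, read from left to right, is a propargyl Claisen-type [3,3]-sigmatropic rearrangement to an allene.

B: Read the drawn structures for me. What changes around those atoms?

A: The methylene end C9 is double-bonded to C5, which carries the methoxy group and O3. O3 is joined to the methylene carbon C1, C1 to the triple bond C6-C7, and C7 bears the isopropyl group. C9-C7 forms and O3-C1 breaks. C5-O3 rises to a double bond, C9-C5 drops to a single bond, C1-C6 gains double-bond character, and C6-C7 drops to a double bond.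

B: Where do the structures come from?

A: The saddle point and the minima on both sides were optimised at B3LYP-D3(BJ)/def2-SVP, in the gas phase. Every other level is a single point on those structures.

B: Two questions, then. How high is the barrier, and how far does the number differ from level to level?

A: Unless something else is named, barriers are counted from the reactant at its lowest located minimum and given in electronic energy, in the gas phase, at B3LYP-D3(BJ)/def2-SVP. On that footing the calculation gives a barrier of 21.0 kcal/mol above the reactant at its lowest located minimum, in electronic energy at B3LYP-D3(BJ)/def2-SVP in the gas phase.

B: Now the other levels, one at a time, beginning with those nearest in name.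

A: Single points with the basis set kept yield a barrier of 24.2 kcal/mol above the reactant at its lowest located minimum, in electronic energy at B3LYP/def2-SVP//B3LYP-D3(BJ)/def2-SVP in the gas phase. The other basis set brings a barrier of 21.6 kcal/mol above the reactant at its lowest located minimum, in electronic energy at B3LYP/6-31G(d)//B3LYP-D3(BJ)/def2-SVP in the gas phase. Its partner with the dispersion term comes out with a barrier of 18.5 kcal/mol above the reactant at its lowest located minimum, in electronic energy at B3LYP-D3(BJ)/6-31G(d)//B3LYP-D3(BJ)/def2-SVP in the gas phase.

B: And the two remaining levels?

A: One of them stands at a barrier of 25.9 kcal/mol above the reactant at its lowest located minimum, in electronic energy at M06-2X/6-311+G(d,p)//B3LYP-D3(BJ)/def2-SVP in the gas phase. The last has a barrier of 25.5 kcal/mol above the reactant at its lowest located minimum, in electronic energy at ωB97M-V/def2-TZVP//B3LYP-D3(BJ)/def2-SVP in the gas phase.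

B: What about the step as a whole, from reactant to product?

A: The level of the optimised structures has a reaction energy that comes to -38.9 kcal/mol between the reactant and the product, each at its lowest located minimum, in electronic energy at B3LYP-D3(BJ)/def2-SVP in the gas phase. In the order used for the barriers, next comes a reaction energy that comes to -37.1 kcal/mol between the reactant and the product, each at its lowest located minimum, in electronic energy at B3LYP/def2-SVP//B3LYP-D3(BJ)/def2-SVP in the gas phase. Then there is a reaction energy that comes to -38.5 kcal/mol between the reactant and the product, each at its lowest located minimum, in electronic energy at B3LYP/6-31G(d)//B3LYP-D3(BJ)/def2-SVP in the gas phase. The partner with the dispersion term has a reaction energy that comes to -40.3 kcal/mol between the reactant and the product, each at its lowest located minimum, in electronic energy at B3LYP-D3(BJ)/6-31G(d)//B3LYP-D3(BJ)/def2-SVP in the gas phase. The remaining two levels bring a reaction energy that comes to -36.0 kcal/mol between the reactant and the product, each at its lowest located minimum, in electronic energy at M06-2X/6-311+G(d,p)//B3LYP-D3(BJ)/def2-SVP in the gas phase. The last entry is a reaction energy that comes to -37.8 kcal/mol between the reactant and the product, each at its lowest located minimum, in electronic energy at ωB97M-V/def2-TZVP//B3LYP-D3(BJ)/def2-SVP in the gas phase.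

B: Set each barrier against the level of the optimised structures, in that same order.

A: In electronic energy in the gas phase, the change from B3LYP-D3(BJ)/def2-SVP to B3LYP/def2-SVP//B3LYP-D3(BJ)/def2-SVP raises the barrier, counted from the reactant at its lowest located minimum, by 3.2 kcal/mol. Next, in electronic energy in the gas phase, the change from B3LYP-D3(BJ)/def2-SVP to B3LYP/6-31G(d)//B3LYP-D3(BJ)/def2-SVP moves the barrier, counted from the reactant at its lowest located minimum, by 0.6 kcal/mol: the two values count as about the same. Then, in electronic energy in the gas phase, the change from B3LYP-D3(BJ)/def2-SVP to B3LYP-D3(BJ)/6-31G(d)//B3LYP-D3(BJ)/def2-SVP lowers the barrier, counted from the reactant at its lowest located minimum, by 2.5 kcal/mol.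

B: And the last two?

A: Here, in electronic energy in the gas phase, the change from B3LYP-D3(BJ)/def2-SVP to M06-2X/6-311+G(d,p)//B3LYP-D3(BJ)/def2-SVP raises the barrier, counted from the reactant at its lowest located minimum, by 4.9 kcal/mol. Finally, in electronic energy in the gas phase, the change from B3LYP-D3(BJ)/def2-SVP to ωB97M-V/def2-TZVP//B3LYP-D3(BJ)/def2-SVP raises the barrier, counted from the reactant at its lowest located minimum, by 4.5 kcal/mol.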